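`[H]/N=[CH:1]\[O:3]/[CH:6]=[CH:8]/C`

Four atoms, C1, O3, C6 and C8, make up the ring at the saddle point in which the bonds change in this reaction: `[H]/N=[CH:1]\[O:3]/[CH:6]=[CH:8]/C>>[H]/N=[CH:1]\[CH:8](C)[CH:6]=[O:3]`. The steps of one class all share one pattern of changing bonds between the same elements; in this step a carbon-carbon bond forms, a carbon-oxygen bond breaks, a carbon-oxygen single bond becomes a double bond and a carbon-carbon double bond becomes a single bond; the members are steps that start from one molecule, taken from a public data set and computed anew. The class takes in which changing bonds share an atom and leaves out all else in a structure; in size the members go up to 10 non-hydrogen atoms. On the left stands a small open-chain molecule with two double bonds, one on each side of an oxygen link. C1 is a carbon with one hydrogen, double-bonded to a nitrogen that carries a hydrogen of its own and single-bonded to O3. O3 is the link: its other bond runs to C6 of a propenyl group. C6 carries one hydrogen and a double bond to C8, and C8 carries one hydrogen and the methyl group. What a synthetic chemist sees here is an oxygen-to-carbon shift of the one-carbon imine unit. C1-C8 forms and C1-O3 breaks. C6-O3 rises to a double bond and C6-C8 drops to a single bond, in the same step. What is new in the product is a carbon skeleton: C8 now bears C1, C6, the methyl group and one hydrogen, O3 is the oxygen of an aldehyde group at C6, and C1 bears carbon in place of oxygen. B3LYP-D3(BJ)/def2-SVP, gas phase, for energies, geometries and harmonic frequencies alike; in this class one molecule passes through the saddle point, and both barriers count from the minimum at the reactant end of the path. The zero-point energy is the vibrational energy left at absolute zero; the saddle point's share less the starting point's is added to the electronic barrier. This step's barrier: 61.1 kcal/mol in electronic energy, 58.1 kcal/mol with zero-point energy; the correction is -3.0 kcal/mol. Four in five of 79 counted steps of the class show a correction from -3.1 kcal/mol to -1.4 kcal/mol, median -2.3 kcal/mol; this step's correction lies inside that range. On a further step of the class take 2.3 kcal/mol off the electronic barrier and keep a margin of 0.9 kcal/mol: that held in at least four of five counted steps. For this step the median correction gives 58.8 kcal/mol, the computed barrier 58.1 kcal/mol: a gap of 0.7 kcal/mol, inside the margin.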